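A: Two bonds have to be made or broken in `C[C:8](=O)[O:5]/[C:4](C)=[CH:1]\[C:6](c1cccc(C#N)c1)=[O:2]>>C[C:8](=O)[O:2]/[C:6](c1cccc(C#N)c1)=[CH:1]\[C:4](C)=[O:5]`: O2-C8 forms and O5-C8 breaks.

B: So C8 changes oxygen. What does it carry with it?

A: Its methyl group and its carbonyl oxygen, both drawn alike on the two sides. C8 is the carbon of an acetyl group, and that group passes from one end of the chain O5, C4, C1, C6, O2 to the other.

B: Does the chain keep its bonds as drawn?

A: Its bonds have to trade. In `C[C:8](=O)[O:5]/[C:4](C)=[CH:1]\[C:6](=[O:2])c1cccc(C#N)c1`, C4 holds O5 by a single bond and C1 by a double bond, and C6 carries O2 as a ketone oxygen. C1-C4 drops to a single bond and C6-C1 rises to a double bond. C4-O5 rises to a double bond and O2-C6 drops to a single bond.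

B: Then the enol ester and the ketone change places along the chain?

A: Yes. In `C[C:4](=[O:5])/[CH:1]=[C:6](\[O:2][C:8](C)=O)c1cccc(C#N)c1`, C4 is the ketone carbon and C6 is the enol ester carbon. C4 bears a methyl group and C6 bears the aryl group, so the two ends differ and the two sides are isomers.

B: What does the drawn double bond look like on each side?

A: In the reactant, O5 and C6 stand cis across C1-C4. In the product, O2 and C4 stand cis across C6-C1.

B: And the substituents?

A: The benzene ring has its cyano group meta to C6. Neither that group nor the methyl group on C4 has a bond that changes.

B: How high is the pass between the two isomers?

A: No structure was relaxed in a solvent: each number there rests on single points at the gas-phase geometries and is set against the gas phase; energies are electronic, at B3LYP-D3(BJ)/def2-SVP, the barrier counted from the minimum at the reactant end of the path; 0.5 kcal/mol or less counts as about the same. In the calculation, the passage of C8 from O5 to O2 has a barrier of 12.2 kcal/mol in the gas phase.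

B: With the conductor-like model, acetonitrile raises the barrier by 0.4 kcal/mol; toluene raises it by 0.2 kcal/mol: both count as about the same as in the gas phase.

A: With SMD, acetonitrile leaves the barrier unchanged to the tenth of a kcal/mol; toluene lowers it by 0.2 kcal/mol: both count as about the same as in the gas phase.

B: Which of the two continuum models is used, the conductor-like one or SMD, moves the barrier by no more than 0.5 kcal/mol for either solvent.

A: By charge is meant the IAO charge.

B: The labelled atoms as drawn are C8, the two oxygens O2 and O5, and the chain carbons C1, C4 and C6, and the bonds that change at them are O2-C8, O5-C8, C6-C1, C4-O5, O2-C6 and C1-C4.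

A: Signs aside, the labelled atoms bear 0.12 e more charge at the transition state than at the reactant end of the path.

B: Of every 100 steps computed alike whose labelled atoms bear over 0.10 e more charge, signs aside, at the transition state, acetonitrile in the conductor-like model lowers the barrier in 62, leaves it about the same in 21 and raises it in 17: this step is one of the 21 with about the same barrier; in SMD acetonitrile leaves this step's barrier about the same.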